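Bonds to settle in `O=[C:3]=[N:5][NH:7][CH:8]=O>>O=[C:3]1[N:5]([CH:8]=O)[NH:7]1`: N7-C3 and C8-N5 have to be made, and N7-C8 has to be broken. The steps of its class are taken from two public data sets and computed anew: those in which the same pattern of bonds between the same elements forms, breaks and changes in order.

Reactant first. It is a single neutral open-chain molecule with no ring anywhere and no formal charge on any atom. Reading along the chain from the left: a terminal oxygen is double-bonded to C3, and C3 is double-bonded to N5. Those three atoms are an isocyanate group with C3 as its central carbon. N5 has two neighbours, C3 and N7, and carries no hydrogen. N7 is the nitrogen with the hydrogen, singly bonded to N5 on one side and to C8 on the other. C8 is a formyl carbon, holding one hydrogen and a double bond to its own oxygen. Reactant and product are isomers, with one molecule on each side of the arrow.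

Now the changes. Two bonds form and one breaks. N7-C8 breaks, which takes the formyl group off N7, and C8-N5 forms, which puts that group on N5. N7-C3 forms as the new link between the isocyanate carbon and the nitrogen with the hydrogen, and N5-C3 drops to a single bond. At the saddle point the reacting atoms C3, N5, N7 and C8 form a ring of four atoms.

New in the product is a ring of three atoms, C3, N5 and N7: N5 now bears the formyl group, N7 bears its hydrogen, and C3 is a ring carbonyl carbon. The nitrogen-nitrogen bond and both carbon-oxygen double bonds come through the step untouched.

Gas phase, electronic energies, barriers from the minimum at the reactant end of the path; the geometries come from B3LYP-D3(BJ)/def2-SVP. This step's barrier is 59.0 kcal/mol at M06-2X/def2-TZVP and 58.8 kcal/mol at ωB97M-V/def2-TZVP: it moves by -0.2 kcal/mol. Among the 101 steps of its class computed alike the median move is -0.8 kcal/mol; between -1.9 kcal/mol and +0.4 kcal/mol lie eight of ten: this step lies inside that span. The barrier at M06-2X/def2-TZVP with the class's median added came within 1.2 kcal/mol of the barrier at ωB97M-V/def2-TZVP in eight of ten or more of these steps: allow for as much on a next step of the class. For this step the sum is 58.2 kcal/mol and the barrier at ωB97M-V/def2-TZVP 58.8 kcal/mol: 0.6 kcal/mol apart, within the allowance; with nothing added the two barriers lie 0.2 kcal/mol apart; this step is itself among the 101 steps counted.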